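What can be read off the drawings before any energy is known? In `C[C:6](C)=[N+:8]=[N-:4]` the carbon C6 bears two methyl groups and is tied through N8 to the terminal N4. In `CS(=O)(=O)[C:3](C)=[CH2:5]` the carbon C3 bears a methyl group and the methylsulfonyl group, and C5 is an unsubstituted methylene end. In the product `CS(=O)(=O)[C@:3]1(C)[N:4]=[N:8][C:6](C)(C)[CH2:5]1` a ring has closed. C6-C5 forms and N4-C3 forms, both in the same step.

What would one make of that without a computer? The forecaster reasoned that the two methyl groups make C6 the nucleophilic end of its molecule. It reasoned that the sulfonyl group leaves C5 as the receiving end of the alkene, and that this polarity should ease the climb. Against that, the forecaster thought that joining two heavily substituted carbons would cost something, but it was mistaken that they join each other: C6 bonds to the unsubstituted C5, and C3 to N4. For the reaction energy it expected a strongly favourable trade of pi bonds for sigma bonds. It thought that the substituted centres and the lost link between sulfonyl group and alkene would take some of that back.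

Which convention has to be fixed before a number means anything? Here energies are given in electronic energy at ωB97M-V/def2-TZVP//B3LYP-D3(BJ)/def2-SVP in the gas phase, unless something else is named, and a barrier is counted from the separated molecules. In that convention the saddle point stands for a barrier in electronic energy above the separated molecules at ωB97M-V/def2-TZVP//B3LYP-D3(BJ)/def2-SVP in the gas phase that comes to 5.8 kcal/mol. On the height of the climb, the blind forecast of 14.0 kcal/mol for the barrier in electronic energy above the separated molecules at ωB97M-V/def2-TZVP//B3LYP-D3(BJ)/def2-SVP in the gas phase came out 8.2 kcal/mol too high. The ring closure itself comes with a -46.3 kcal/mol reaction energy in electronic energy between the separate, relaxed molecules of the two sides at ωB97M-V/def2-TZVP//B3LYP-D3(BJ)/def2-SVP in the gas phase. The blind forecast of -34.0 kcal/mol for the reaction energy in electronic energy between the separate, relaxed molecules of the two sides at ωB97M-V/def2-TZVP//B3LYP-D3(BJ)/def2-SVP in the gas phase came out 12.3 kcal/mol too high.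

What does each further kind of energy do to this one saddle point? For the vibrational ground level, going from electronic energy to electronic energy with zero-point energy at B3LYP-D3(BJ)/def2-SVP in the gas phase raises the barrier, counted from the separated molecules, by 1.5 kcal/mol. The enthalpy of activation is the difference in heat content between the transition state and its starting point, thermal terms included. On that step, going from electronic energy to enthalpy at B3LYP-D3(BJ)/def2-SVP in the gas phase moves the barrier, counted from the separated molecules, by 0.8 kcal/mol, which counts as about the same. Then comes the free energy, where going from electronic energy to free energy (harmonic, 1 atm) at B3LYP-D3(BJ)/def2-SVP in the gas phase raises the barrier, counted from the separated molecules, by 14.7 kcal/mol. With the low modes treated separately, the calculation arrives at a barrier in free energy (low modes after Grimme, 1 atm) above the separated molecules at ωB97M-V/def2-TZVP//B3LYP-D3(BJ)/def2-SVP in the gas phase that comes to 20.9 kcal/mol. With the other standard state the same treatment yields a barrier in free energy (low modes after Grimme, 1 M) above the separated molecules at ωB97M-V/def2-TZVP//B3LYP-D3(BJ)/def2-SVP in the gas phase that comes to 19.0 kcal/mol.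

And from where is the count taken? The two partners form a complex ahead of the saddle point, and from it the same saddle point means a barrier in electronic energy above the complex of the two partners at ωB97M-V/def2-TZVP//B3LYP-D3(BJ)/def2-SVP in the gas phase that comes to 11.0 kcal/mol. How distant are the two zeros at the level of the geometry? There, counted from the complex of the two partners the barrier in electronic energy at B3LYP-D3(BJ)/def2-SVP in the gas phase is 8.5 kcal/mol higher than counted from the separated molecules. The depth of the complex is no sharp number here: in a double-zeta basis close partners borrow each other's basis functions, and that lowers both the complex and the transition state by a few kcal/mol against the separated molecules.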